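The bonds to be made and broken are read from the drawn reaction `[Cl:2][C:4][Cl:3].CN(C)C(=O)[C:6]#[CH:8]>>CN(C)C(=O)[C:6]1=[CH:8][C@:4]1([Cl:2])[Cl:3]`. The step drawn here, read from left to right, is an addition of a singlet carbene to an alkyne (a cyclopropene forms). Two bonds form, C4-C8 and C4-C6, and the drawing shows no bond that breaks. Two molecules stand on the left. One is dichlorocarbene, in which C4 is bonded to Cl2 and Cl3 and to nothing else: a carbon with two bonds and no formal charge. The other is an alkyne with a triple bond between C6 and C8. C8 is its terminal carbon and carries one hydrogen. C6 is its internal carbon and is bonded to the carbonyl carbon of a dimethylamide group, whose nitrogen bears two methyl groups. One molecule stands on the right, and it contains every atom of the two partners. Its ring has three members. C4 is bonded there to C6, C8, Cl2 and Cl3, four bonds in all. C8-C6, triple on the left, is drawn double on the right. C6 and C8 each carry one further group: the dimethylamide group on C6, the hydrogen on C8. The energies are electronic, in the gas phase; each reaction energy is taken between the separate, relaxed molecules of the two sides; one set of geometries, optimised at B3LYP-D3(BJ)/def2-SVP, serves both levels. At B3LYP/def2-SVP this step's reaction energy is -66.1 kcal/mol; at B3LYP-D3(BJ)/def2-SVP it is -72.5 kcal/mol, a shift of -6.4 kcal/mol. Among the 239 steps counted for this class, the shift has a median of -4.7 kcal/mol, eight of ten from -7.8 kcal/mol to -3.3 kcal/mol; this step is among those counted and lies inside that span. As to a further step of the class, take 4.7 kcal/mol off the value at B3LYP/def2-SVP, and the result estimates that step's reaction energy at B3LYP-D3(BJ)/def2-SVP; 3.1 kcal/mol is the margin, that span's farthest reach from its median; what the margin covers is the shift's spread among the counted steps, not the error of either level. This step by the rule: -66.1 kcal/mol less 4.7 kcal/mol comes to -70.8 kcal/mol, where B3LYP-D3(BJ)/def2-SVP gives -72.5 kcal/mol; the difference, 1.7 kcal/mol, is inside the margin.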